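`CC(C)/[CH:2]=[S+:6]/[O-:7].C[C:1](C(F)F)=[CH2:3]`

The two reactions differ in one group on C1: a difluoromethyl group in `[CH2:3]=[C:1](C)C(F)F`, a methoxy group in `[CH2:3]=[C:1](C)OC`. Everything else is common to both: the methyl group on C1, the methylene end at C3 and the other reactant, `CC(C)/C=[S+]/[O-]`.

The difluoromethyl member runs as `CC(C)/[CH:2]=[S+:6]/[O-:7].C[C:1](C(F)F)=[CH2:3]>>CC(C)[C@@H:2]1[S:6][O:7][C@:1](C)(C(F)F)[CH2:3]1`, the methoxy member as `CC(C)/[CH:2]=[S+:6]/[O-:7].CO[C:1](C)=[CH2:3]>>CO[C@:1]1(C)[O:7][S:6][C@H:2](C(C)C)[CH2:3]1`. In each, two bonds form, C2-C3 and O7-C1, and C2, S6, O7, C1 and C3 end up in the product ring. The varied group sits on an atom that gains a bond. C3, the neighbour of C1, gains the other new bond. What does this one change do to the barrier, to each new bond and to the charges on the reacting atoms?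

The barrier comes first. Here the level is ωB97M-V/def2-TZVP//B3LYP-D3(BJ)/def2-SVP in the gas phase, energies are told in electronic energy and a barrier is measured from the separated molecules, save where something else is named. In the calculation, from the methoxy member to the difluoromethyl member the barrier in electronic energy above the separated molecules at ωB97M-V/def2-TZVP//B3LYP-D3(BJ)/def2-SVP in the gas phase goes up by 1.4 kcal/mol, from 15.5 kcal/mol to 16.9 kcal/mol. A second pair of barriers stands beside these: the barrier in electronic energy above the separated molecules at B3LYP-D3(BJ)/def2-SVP in the gas phase for the methoxy member, 3.7 kcal/mol, is lower than that for the difluoromethyl member, 5.2 kcal/mol.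

How far has each new bond come at the transition state? The bond orders are of Wiberg's kind, in the IAO basis and the charges are IAO charges, at B3LYP-D3(BJ)/def2-SVP. The transition state is early in both members.

O7-C1 closes on the very atom that carries the varied group, and it is the bond to ask about next. The share of its change in bond order that O7-C1 has made at the transition state of the methoxy member, 17%, is smaller than that at the transition state of the difluoromethyl member, 26%. Within one member the two new bonds can also be set against each other: C2-C3 is further along than O7-C1 at the transition state of the methoxy member.

What of the bond that closes at C3, one atom away from the varied group, and of its partner atom C2? The two members are about the same in the share of its change in bond order that C2-C3 has made and the charge on C2, all at the transition state.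

Where does each step end, once the ring is closed? For the two products, the reaction energy in electronic energy between the separate, relaxed molecules of the two sides at ωB97M-V/def2-TZVP//B3LYP-D3(BJ)/def2-SVP in the gas phase for the difluoromethyl member, -37.5 kcal/mol, is higher than that for the methoxy member, -38.9 kcal/mol.

Which charges sit on the alkene carbons at the transition state? At C1, the atom that bears the varied group, the charge on C1 at the transition state of the methoxy member, 0.27 e, is more positive than that at the transition state of the difluoromethyl member, 0.06 e. At its neighbour, the charge on C3 at the transition state of the difluoromethyl member, -0.30 e, is more positive than that at the transition state of the methoxy member, -0.33 e.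

That leaves the atom that closes onto C1, the oxygen O7 of the reactant common to both members. The charge on O7 at the transition state of the methoxy member, -0.83 e, is more negative than that at the transition state of the difluoromethyl member, -0.74 e.

Does the charge on O7 go along with the barrier here?

In this pair the lower barrier in electronic energy above the separated molecules at ωB97M-V/def2-TZVP//B3LYP-D3(BJ)/def2-SVP in the gas phase goes with the more negative charge on O7 at the transition state.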